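Question: for the addition of `[CH3:1][CH:5]=[C:3]=O` to `[CH2:6]=[C:2](C)C` that gives `C=CC(=O)C(C)(C)C`, describe the step and state how the barrier moves when the level of theory is changed.

The reacting atoms form a ring of six at the saddle point: C1, H1, C6, C2, C3 and C5. In labelled form the step is `C[C:2](C)=[CH2:6].O=[C:3]=[CH:5][CH3:1]>>C[C:2](C)([C:3](=O)[CH:5]=[CH2:1])[CH3:6]`. The labels tell what happens around that ring. H1 starts on C1, the methyl carbon of `O=[C:3]=[CH:5][CH3:1]`, and ends on C6, the methylene end of `C[C:2](C)=[CH2:6]`. Thus C1-H1 breaks and C6-H1 forms. C2, the alkene carbon that carries two methyl groups, is joined to the carbonyl carbon C3, and C2-C3 forms. Three bonds inside the ring adjust in the same step. C2-C6 drops to a single bond, C3-C5 drops to a single bond, and C5-C1 rises to a double bond. The product has a vinyl group and a tert-butyl group on the carbonyl carbon.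

Before any energy, the convention: barriers are counted from the separated molecules; unless something else is named they are given in electronic energy, in the gas phase, at B3LYP-D3(BJ)/def2-SVP. This is also the level at which the saddle point and the minima on both sides were optimised; each other level is a single point on those geometries. How does the barrier respond to each change of level, and how high does it then stand?

The shifts come before the heights. For one change of level the calculation gives that going from B3LYP-D3(BJ)/def2-SVP to M06-2X/def2-TZVP//B3LYP-D3(BJ)/def2-SVP, in electronic energy in the gas phase, raises the barrier, counted from the separated molecules, by 8.3 kcal/mol. For the other change it gives that going from B3LYP-D3(BJ)/def2-SVP to ωB97M-V/def2-TZVP//B3LYP-D3(BJ)/def2-SVP, in electronic energy in the gas phase, raises the barrier, counted from the separated molecules, by 9.2 kcal/mol.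

Next the barriers themselves, in the same order of levels. The calculation finds that on the geometries optimised at B3LYP-D3(BJ)/def2-SVP, the saddle point's and those of the minima on both sides, the barrier in electronic energy above the separated molecules in the gas phase comes to 33.5 kcal/mol at B3LYP-D3(BJ)/def2-SVP, 41.8 kcal/mol at M06-2X/def2-TZVP and 42.7 kcal/mol at ωB97M-V/def2-TZVP.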